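Which groups sit on or next to the reacting atoms of `Brc1ccc(C[C:7]#[CH:6])cc1.C[S:9][OH:5]>>C[S@:9](/[CH:6]=[CH:7]/Cc1ccc(Br)cc1)=[O:5]`? As drawn, from left to right, this step is a syn addition of a sulfenic acid to an alkyne over five centres, giving the vinyl sulfoxide.

C6 is the terminal carbon of the alkyne and carries one hydrogen. C7, at the other end of the triple bond, carries a methylene group that links it to a benzene ring, with bromine para to that methylene. In the sulfenic acid `C[S:9][OH:5]`, S9 bears a methyl group and O5, and O5 bears H5.

Which bonds change, and between which atoms? The O5-H5 bond breaks, and H5 passes to C7, where the C7-H5 bond forms. At C6, the C6-S9 bond forms. C7-C6, a triple bond in the alkyne, is drawn as a double bond in the product.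

What stands on these atoms in the product? C6 carries its hydrogen and S9, and C7 carries the former H5 and the methylene group. S9 bears the methyl group, C6 and O5, and the sulfur-oxygen link, single in the acid, is drawn double in the sulfoxide. S9 is a stereocentre as drawn.

One level serves throughout, B3LYP-D3(BJ)/def2-SVP, and the energies are electronic; the structures are the gas-phase ones throughout, and a solvent model is laid on them in single-point calculations; barriers are heights above the separated molecules. This step's barrier is 8.7 kcal/mol in the gas phase and 10.7 kcal/mol in a conductor-like polarizable continuum model of toluene, and the shift is +2.0 kcal/mol.

In the class as counted, 338 steps, eight of ten shifts lie from +1.4 kcal/mol to +2.1 kcal/mol, around a median of +1.8 kcal/mol; this step belongs to those counted and lies within that span.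

Turning to a further step of this class, the class's rule gives that step's barrier in the conductor-like model of toluene as the one in the gas phase plus 1.8 kcal/mol; the margin that goes with the estimate is 0.4 kcal/mol, the farthest that the span runs from its median; such a margin leaves the continuum model's own error aside. Taking this step as the case, 8.7 kcal/mol plus 1.8 kcal/mol is 10.5 kcal/mol, and the calculation in the conductor-like model of toluene has 10.7 kcal/mol; the gap, 0.2 kcal/mol, lies inside the margin; the barrier in the gas phase, left as it is, lies 2.0 kcal/mol from the value computed in the conductor-like model of toluene.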